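At the single saddle point of this step, how far have the new carbon-carbon bonds come, and how far the ring bonds that must go? The reaction as drawn is `CC(C)O[c:1]1nc[cH:9][n:3][n:7]1.FC(F)C[C:4]#[CH:6]>>CC(C)O[c:1]1nc[cH:9][c:4](CC(F)F)[cH:6]1.[N:3]#[N:7]`. The step drawn here, read from left to right, is a Diels-Alder reaction of a triazine or pyridazine with an alkyne in which dinitrogen leaves in the same kinetic step. From the saddle point the path followed at this level leads down to the aromatic ring and dinitrogen and passes the bicyclic adduct's geometry without stopping at a minimum.

Start from the structures: partner A is `CC(C)O[c:1]1nc[cH:9][n:3][n:7]1`, which bears C1, N3, N7 and C9, and partner B is `[CH:6]#[C:4]CC(F)F`, which bears C4 and C6. Partner A is a six-membered ring with three nitrogen atoms. The isopropoxy group sits on C1, and N3 and N7 are neighbours in the ring. Partner B is a terminal alkyne: C6 carries a hydrogen, and C4 carries the difluoroethyl chain. Bonds C1-C6 and C9-C4 form, C1-N7 and N3-C9 break, and N3 and N7 leave as dinitrogen. This drawing leaves several questions open. Do the forming bonds advance at one pace? Do the breaking bonds keep up with them, or does one pair change first? Which partner gives electrons, and what does it cost to bend each into shape?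

The optimised saddle point has lengths of 2.14 Å for C1-C6 and 2.10 Å for C9-C4 and 1.40 Å for C1-N7 and 1.39 Å for N3-C9 at the transition state. The ring bonds start from C1-N7 at 1.35 Å at the reactant end of the path and N3-C9 at 1.34 Å, and the new bonds end with C1-C6 at 1.41 Å at the product end of the path and C9-C4 at 1.41 Å. To follow each bond's progress, note that by bond order is meant the Wiberg bond order in the IAO basis, by charge the IAO charge, at B3LYP-D3(BJ)/def2-SVP. Among the forming bonds, C1-C6 stands at 26% of its change in bond order at the transition state, and C9-C4 stands at 28% of its change in bond order. Among the breaking bonds, C1-N7 stands at 14% of its change in bond order, and N3-C9 stands at 16% of its change in bond order. Between the leaving nitrogen atoms and along the alkyne, the same structure shows N7-N3 with a bond order of 1.66 and C6-C4 with a bond order of 2.42. As for the sequence, along the path C9-C4 and C1-C6 change together, and along the path N3-C9 and C1-N7 change together. Across the pairs, along the path C1-C6 changes before C1-N7, and along the path N3-C9 lags behind C9-C4. The path runs in two stages through a single transition state, with no minimum between them. On average the four forming and breaking bonds stand at 21% of their change in bond order at the transition state, and the saddle point is early.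

Which partner gives electrons? For the frontier orbitals, the gap from the HOMO of partner B to the LUMO of partner A at B3LYP-D3(BJ)/def2-SVP, 5.7 eV, is smaller than the gap from the HOMO of partner A to the LUMO of partner B at B3LYP-D3(BJ)/def2-SVP, 7.0 eV. The saddle point itself carries a net charge of -0.02 e on partner A at the transition state and a net charge of 0.02 e on partner B at the transition state.

How high is the barrier? Here the level is ωB97M-V/def2-TZVP//B3LYP-D3(BJ)/def2-SVP in the gas phase, the energies are given in enthalpy and a barrier is counted from the separated molecules, unless something else is named. The calculation gives a barrier that comes to 26.5 kcal/mol above the separated molecules, in enthalpy at ωB97M-V/def2-TZVP//B3LYP-D3(BJ)/def2-SVP in the gas phase.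

What does it cost to bring each partner into shape? The electronic distortion energy of partner A at B3LYP-D3(BJ)/def2-SVP in the gas phase, 24.7 kcal/mol, is larger than that of partner B, 13.8 kcal/mol. The 24.7 kcal/mol of electronic energy to distort partner A, the 13.8 kcal/mol of electronic energy to distort partner B and the electronic interaction energy of -15.2 kcal/mol between them add up to the barrier of 23.3 kcal/mol in electronic energy above the separated molecules at B3LYP-D3(BJ)/def2-SVP in the gas phase.

Where does the step end? Computed for the whole step is a -99.3 kcal/mol reaction energy between the separate, relaxed molecules of the two sides, in enthalpy at ωB97M-V/def2-TZVP//B3LYP-D3(BJ)/def2-SVP in the gas phase.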